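`C[C:3](=[CH2:9])[CH-:8][N+:7]#[C:4]c1ncco1`

C4-C9 is the bond that has to be made in `C[C:3](=[CH2:9])[CH-:8][N+:7]#[C:4]c1ncco1>>C[C:3]1=[CH:8][N:7]=[C:4](c2ncco2)[CH2:9]1`. Nothing else is drawn as a new connection between atoms, and the drawing shows no connection lost. C3-C9 drops to a single bond, C4-N7 drops from a triple to a double bond, and C8-C3 rises to a double bond.

As drawn, from left to right, this step is a 1,5-electrocyclisation of a C-vinyl nitrile ylide.

A name proves nothing, so check the atoms one by one. C4 carries the oxazole ring and a triple bond to N7, which bears the positive charge. C8 bears the negative charge and one hydrogen, and it links N7 to C3. C3 carries the methyl group and a double bond to C9, a methylene end. Trace those links and the chain runs C4, N7, C8, C3, C9, with C4 and C9 as its two termini. The drawn product has a five-membered ring with one nitrogen in it. There C4 keeps the oxazole ring, C3 keeps the methyl group, C8 keeps its hydrogen, and C9 remains a methylene group.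

All of that is bookkeeping from the drawing; cost and course need numbers. What follows is electronic energy at B3LYP-D3(BJ)/def2-SVP in the gas phase wherever nothing else is named, with each barrier counted from the minimum at the reactant end of the path. Bond orders are Wiberg bond orders in the IAO basis.

Where does the transition state lie? The transition state is reached at 33% of the stretch of the path in which the bonds change. How high does it stand? The climb comes out as a barrier of 12.1 kcal/mol above the minimum at the reactant end of the path, in electronic energy at B3LYP-D3(BJ)/def2-SVP in the gas phase. Beside it stands a barrier of 10.3 kcal/mol above the minimum at the reactant end of the path, in electronic energy at ωB97M-V/def2-TZVP//B3LYP-D3(BJ)/def2-SVP in the gas phase. How far has the bond change come at that transition state, and does that count as early? Judged by how far the bond change has come at the transition state, 25% (under 40% early, over 60% late), the transition state is early; the per cent of the stretch says where it lies on the way, which is another measure. The path has a single stage.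

Now to the atoms themselves. C4 and C9 are the pair to inspect. How far apart do they stand further along the stretch? Once 50% of the stretch of the path in which the bonds change lies behind, the electronic energy at B3LYP-D3(BJ)/def2-SVP in the gas phase has come to 9.1 kcal/mol above the minimum at the reactant end of the path; C4-C9 measures 2.22 Å (bond order 0.52).

C9 is bonded to C3 on both sides of the drawing, and C4 to N7. What length and bond order does C4-C9 show at the close of the stretch? Once 100% of that stretch lies behind, the energy has come to -26.5 kcal/mol; C4-C9 measures 1.64 Å (bond order 0.96).

Careful here: the point at 100% of that stretch is not the path's end: its energy stands 19.2 kcal/mol above the minimum at the product end of the path. The step carries a reaction energy of -45.7 kcal/mol between the minima at the two ends of the path, in electronic energy at B3LYP-D3(BJ)/def2-SVP in the gas phase. B3LYP-D3(BJ)/def2-SVP puts this step's reaction energy too high: on the same geometries ωB97M-V/def2-TZVP gives -53.0 kcal/mol.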